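We begin at the reactant end of the path, before any bond has started to change, and we write the reaction on the board as drawn: `COC(=O)C[N:6]=[N+:7]=[N-:4].FC(F)(F)C[C:2]#[CH:9]>>COC(=O)C[n:6]1[n:7][n:4][cH:9][c:2]1CC(F)(F)F`.

The step drawn here, read from left to right, is a 1,3-dipolar cycloaddition of an azide to an alkyne.

Let us name the atoms. In the azide, N6 carries a methylene group, and that group carries the ester group. N7 stands in the middle of the chain of three nitrogens, and N4 is the terminal nitrogen. In the alkyne, C9 is the terminal carbon and bears the hydrogen, while C2 bears a methylene group, and that group carries the trifluoromethyl group. On the left, C2-C9 is drawn as a triple bond, and N6-N7 and N7-N4 are drawn as double bonds, with a formal plus on N7 and a formal minus on N4.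

Reading across to the right, two bonds form: N6-C2 and N4-C9. The product carries a ring of five atoms. In that ring, N6 and C2 are neighbours, and the two methylene groups stand on adjacent ring atoms.

We fix our terms for the walk along the path. For the energies, the level here is B3LYP-D3(BJ)/def2-SVP in the gas phase and the kind of energy electronic energy, save where another is named; a barrier is measured from the complex of the two partners. For the bonds, the bond orders are of Wiberg's kind, in the IAO basis. Three matters stay open on the board: the place of the transition state, its height and the progress of the two new bonds.

We put our finger on the gaps N6-C2 and N4-C9: 4% into the stretch of the path in which the bonds change, the electronic energy at B3LYP-D3(BJ)/def2-SVP in the gas phase stands at 13.9 kcal/mol above the complex of the two partners; N6-C2 is 2.48 Å long (bond order 0.08), N4-C9 is 2.47 Å long (0.08).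

Where does the transition state lie? The transition state is reached at 29% of the stretch of the path in which the bonds change.

How high does it stand? The calculation gives a 20.2 kcal/mol barrier above the complex of the two partners, in electronic energy at B3LYP-D3(BJ)/def2-SVP in the gas phase. Beside it stands a 24.1 kcal/mol barrier above the complex of the two partners, in electronic energy at ωB97M-V/def2-TZVP//B3LYP-D3(BJ)/def2-SVP in the gas phase.

How far have the two forming bonds come at that saddle point? The two forming bonds have made 22% of their change in bond order at the transition state, on average: by that measure (under 40% early, over 60% late) it is early; where it lies on the way, in per cent of the stretch, is another measure.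

Along the path the bonds change in one stage.

Back to N6-C2 and N4-C9: 99% into the stretch of the path in which the bonds change, the electronic energy at B3LYP-D3(BJ)/def2-SVP in the gas phase stands at 58.4 kcal/mol below the complex of the two partners; N6-C2 is 1.44 Å long (bond order 1.17), N4-C9 is 1.39 Å long (1.29).

At 99% of that stretch the path is not yet at its end: the energy there lies 11.2 kcal/mol above the minimum at the product end of the path. The step as a whole shows a reaction energy between the minima at the two ends of the path, in electronic energy at B3LYP-D3(BJ)/def2-SVP in the gas phase that comes to -69.6 kcal/mol.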